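What bonds have to be made and broken in `[CH:2]#[N+:6][S-:1].COC(=O)[C:3]#[C:9]C(F)(F)F>>COC(=O)[c:3]1[cH:2][n:6][s:1][c:9]1C(F)(F)F`, and how far does the computed barrier of this step move from one calculation to the other?

Two bonds have to be made, C2-C3 and S1-C9, and none of the drawn bonds has to be broken outright. The step drawn here, read from left to right, is a 1,3-dipolar cycloaddition of a nitrile sulfide to an alkyne. Take the two molecules in turn. The nitrile sulfide is a chain of three atoms: C2, which carries one hydrogen, is joined by a triple bond to N6, and N6 is joined by a single bond to S1. N6 carries the formal positive charge and S1 the formal negative charge, so the molecule is neutral overall and its two ends are C2 and S1. The alkyne has a triple bond between C3 and C9, and neither of these carbons bears a hydrogen. C3 carries the methyl ester group, joined through its carbonyl carbon, and C9 carries the trifluoromethyl group. Now pair the ends as the labels ask: C2 of the chain goes to C3 of the alkyne, and S1 goes to C9. That pairing puts the carbon with the hydrogen beside the carbon with the ester, and the sulfur beside the carbon with the trifluoromethyl group. Beyond the two new bonds, two of the old ones change. C2-N6 is drawn as a triple bond in the nitrile sulfide and C3-C9 as a triple bond in the alkyne; each stays in place as a link of the new ring, no longer triple. The product is a ring of five atoms with no formal charges left, its hydrogen on C2, the ester on C3 and the trifluoromethyl group on C9, next to S1.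

Geometries from B3LYP-D3(BJ)/def2-SVP; on them electronic energies in the gas phase, barriers from the complex of the two partners. Counted from the separated molecules this step's barrier at B3LYP-D3(BJ)/def2-SVP is 0.3 kcal/mol: the two first bind to a complex 8.2 kcal/mol below them, and it is from that complex that the climb to the saddle point starts; so the barriers here count from it. One caution: in a basis of this size each partner borrows the other's basis functions once the two are close, which lowers the complex and the transition state by a few kcal/mol against the separated molecules (basis-set superposition). At B3LYP-D3(BJ)/def2-SVP this step's barrier is 8.5 kcal/mol, at ωB97M-V/def2-TZVP 9.4 kcal/mol: a move by +0.9 kcal/mol. In its class, 363 steps computed alike, the same change comes to +2.1 kcal/mol in the median and to between +0.8 kcal/mol and +3.1 kcal/mol in eight of ten: this step lies inside that span. What to allow for on a next step of this class computed alike: 1.3 kcal/mol around the barrier at B3LYP-D3(BJ)/def2-SVP with the class's median added, as in eight of ten or more of these steps. On this step itself 8.5 kcal/mol with the median added gives 10.6 kcal/mol, 1.2 kcal/mol from the 9.4 kcal/mol at ωB97M-V/def2-TZVP: within that allowance; with nothing added the two barriers lie 0.9 kcal/mol apart; this step is one of the 363 steps counted.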